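`Br[C:3]([CH:5]=[CH2:2])=[CH2:4].C[C:8](C)=[CH:1]C(=O)C(F)(F)F`

I have to make C2-C1 and C4-C8 in `Br[C:3]([CH:5]=[CH2:2])=[CH2:4].C[C:8](C)=[CH:1]C(=O)C(F)(F)F>>C[C:8]1(C)[CH2:4][C:3](Br)=[CH:5][CH2:2][C@@H:1]1C(=O)C(F)(F)F`. I see no bond that breaks outright. C1-C8 drops to a single bond. C3-C4 drops to a single bond, and C2-C5 does too. C5-C3 rises to a double bond. The bromine stays on C3. C8 keeps its two methyl groups, and C1 keeps the trifluoroacetyl group. In the product, C1, C2, C5, C3, C4 and C8 make up a ring of six carbons.

As drawn, from left to right, this step is a Diels-Alder reaction.

Now the geometry. I take the saddle point and the minima on both sides as optimised at B3LYP-D3(BJ)/def2-SVP in gas phase. At the saddle point the reacting atoms form a ring of six atoms. Its shape is exo, with trifluoroacetyl as the reference group, and s-cis. Every other level here is a single point on those geometries.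

Three questions are open, and I take them in turn. How high is the saddle point above the two molecules? How far does that number differ from level to level? What does the reaction energy come to at each level?

I fix my terms here: unless something else is named, an energy here is an electronic energy at B3LYP-D3(BJ)/def2-SVP in the gas phase and a barrier is counted from the separated molecules.

I begin with the shifts. I swap only the basis set: from B3LYP-D3(BJ)/def2-SVP to B3LYP-D3(BJ)/6-31G(d)//B3LYP-D3(BJ)/def2-SVP the barrier, counted from the separated molecules, moves by 0.5 kcal/mol: the two values count as about the same; both barriers are in electronic energy in the gas phase. Now I take a second functional on the original basis set: from B3LYP-D3(BJ)/def2-SVP to ωB97X-D/def2-SVP//B3LYP-D3(BJ)/def2-SVP the barrier, counted from the separated molecules, rises by 4.1 kcal/mol; both barriers are in electronic energy in the gas phase. I keep that functional and swap the basis set: from B3LYP-D3(BJ)/def2-SVP to ωB97X-D/def2-TZVP//B3LYP-D3(BJ)/def2-SVP the barrier, counted from the separated molecules, rises by 8.0 kcal/mol; both barriers are in electronic energy in the gas phase. A third functional remains, on that same basis set: from B3LYP-D3(BJ)/def2-SVP to ωB97M-V/def2-TZVP//B3LYP-D3(BJ)/def2-SVP the barrier, counted from the separated molecules, rises by 7.3 kcal/mol; both barriers are in electronic energy in the gas phase.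

Now the barriers themselves, in the same order. The optimised saddle point carries a barrier that comes to 12.6 kcal/mol above the separated molecules, in electronic energy at B3LYP-D3(BJ)/def2-SVP in the gas phase. With the basis set swapped, I write down a barrier that comes to 12.1 kcal/mol above the separated molecules, in electronic energy at B3LYP-D3(BJ)/6-31G(d)//B3LYP-D3(BJ)/def2-SVP in the gas phase. The second functional brings a barrier that comes to 16.7 kcal/mol above the separated molecules, in electronic energy at ωB97X-D/def2-SVP//B3LYP-D3(BJ)/def2-SVP in the gas phase. On its other basis set, I note a barrier that comes to 20.6 kcal/mol above the separated molecules, in electronic energy at ωB97X-D/def2-TZVP//B3LYP-D3(BJ)/def2-SVP in the gas phase. The third functional gives a barrier that comes to 19.9 kcal/mol above the separated molecules, in electronic energy at ωB97M-V/def2-TZVP//B3LYP-D3(BJ)/def2-SVP in the gas phase.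

That leaves the third question, and I keep the same order. The calculation arrives at a reaction energy of -41.2 kcal/mol between the separate, relaxed molecules of the two sides, in electronic energy at B3LYP-D3(BJ)/def2-SVP in the gas phase. With the basis set swapped, I write down a reaction energy of -41.4 kcal/mol between the separate, relaxed molecules of the two sides, in electronic energy at B3LYP-D3(BJ)/6-31G(d)//B3LYP-D3(BJ)/def2-SVP in the gas phase. The second functional brings a reaction energy of -49.8 kcal/mol between the separate, relaxed molecules of the two sides, in electronic energy at ωB97X-D/def2-SVP//B3LYP-D3(BJ)/def2-SVP in the gas phase. On its other basis set, I note a reaction energy of -42.2 kcal/mol between the separate, relaxed molecules of the two sides, in electronic energy at ωB97X-D/def2-TZVP//B3LYP-D3(BJ)/def2-SVP in the gas phase. The third functional gives a reaction energy of -43.2 kcal/mol between the separate, relaxed molecules of the two sides, in electronic energy at ωB97M-V/def2-TZVP//B3LYP-D3(BJ)/def2-SVP in the gas phase.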